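`C[N:6]=[N+:2]=[N-:9].C[C:1](C=O)=[CH2:3]`

Exam question: what does exchanging the methyl group on N6 of the azide for a methoxymethyl group do to the barrier of the cycloaddition `C[N:6]=[N+:2]=[N-:9].C[C:1](C=O)=[CH2:3]>>C[N:6]1[N:2]=[N:9][CH2:3][C@:1]1(C)C=O`?

In the methyl member the azide `C[N:6]=[N+:2]=[N-:9]` carries its methyl group on N6, and N9 is the bare terminal nitrogen. The alkene `C[C:1](C=O)=[CH2:3]` has a methyl group and a formyl group on C1, and C3 is a methylene end. Two bonds form, N6-C1 and N9-C3, and a ring of five atoms closes, as drawn in `C[N:6]1[N:2]=[N:9][CH2:3][C@:1]1(C)C=O`. The methoxymethyl member starts from the azide `COC[N:6]=[N+:2]=[N-:9]` and differs in this one group. The group that varies stands directly on N6, an end of the new bond N6-C1. Its oxygen is separated from N6 by one methylene.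

The forecaster reasoned that this oxygen would withdraw electrons through the methylene and that the weaker interaction of the azide with the alkene would raise the barrier. The forecaster argued that a larger group on N6 should also cost something at the transition state, since N6 would have to approach the substituted carbon C1. It judged that contacts of the larger group with the alkene could offset part of these penalties. The forecaster concluded that the penalties should outweigh the offset and that the methyl member would have the lower barrier, and it guessed a figure for the gap.

Unless something else is named, barriers are counted from the separated molecules and given in electronic energy, in the gas phase, at ωB97M-V/def2-TZVP//B3LYP-D3(BJ)/def2-SVP. Concerning the order of the two members, the blind forecast that the methyl member would have the lower barrier holds: the barrier in electronic energy above the separated molecules at ωB97M-V/def2-TZVP//B3LYP-D3(BJ)/def2-SVP in the gas phase for the methyl member, 17.9 kcal/mol, is lower than that for the methoxymethyl member, 19.1 kcal/mol. The blind forecast of 1.2 kcal/mol for the gap by which the methyl member would lie below the other, both barriers taken in electronic energy above the separated molecules at ωB97M-V/def2-TZVP//B3LYP-D3(BJ)/def2-SVP in the gas phase, came out exactly right, which counts as a hit. In the calculation, the barrier in electronic energy above the separated molecules at ωB97M-V/def2-TZVP//B3LYP-D3(BJ)/def2-SVP in the gas phase of the methoxymethyl member lies 1.2 kcal/mol above that of the methyl member.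

Next come the two transition states. The group stands on N6. The bond to ask about is N6-C1, and then N9-C3. For these two bonds, N6-C1 at the transition state of the methyl member, 2.19 Å, is longer than N9-C3, 2.04 Å. Turning to the methoxymethyl member, N9-C3 at the transition state of the methoxymethyl member, 2.02 Å, is shorter than N6-C1, 2.17 Å.

For the progress of each bond, the bond orders are of Wiberg's kind, in the IAO basis, at B3LYP-D3(BJ)/def2-SVP. Set side by side, the two members are about the same in the N6-C1 distance, the N9-C3 distance, the share of its change in bond order that N6-C1 has made and the share of its change in bond order that N9-C3 has made, all at the transition state. The transition state is early in both members.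

The path ends at the ring, drawn for the methoxymethyl member as `COCN1N=NC[C@]1(C)C=O`. For this last stretch, the reaction energy in electronic energy between the separate, relaxed molecules of the two sides at ωB97M-V/def2-TZVP//B3LYP-D3(BJ)/def2-SVP in the gas phase for the methyl member, -28.0 kcal/mol, and that for the methoxymethyl member, -28.1 kcal/mol, are about the same. One comparison remains for the barriers: the barrier in electronic energy above the separated molecules at B3LYP-D3(BJ)/def2-SVP in the gas phase for the methyl member, 11.7 kcal/mol, and that for the methoxymethyl member, 12.2 kcal/mol, are about the same.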